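What the drawing of `C[B:9](C)[CH2:5][C:6](C1OCCO1)=[O:2]>>C[B:9](C)[O:2][C:6](C1OCCO1)=[CH2:5]` offers at once is the set of groups on and next to the reacting atoms. Boron B9 carries two methyl groups, and they stand on it at both ends of the step. The third bond of B9 goes to C5 in the reactant `C[B:9](C)[CH2:5][C:6](=[O:2])C1OCCO1` and to O2 in the product `[CH2:5]=[C:6]([O:2][B:9](C)C)C1OCCO1`. C5 is a methylene carbon, with two hydrogen atoms on either side of the arrow. C6 carries a cyclic acetal group, attached through the carbon that stands between its two oxygen atoms. That ring is drawn with five members, three carbon atoms and two oxygen atoms, and it is the same on both sides of the arrow.

As drawn, from left to right, this step is a 1,3-shift of boron from carbon to oxygen in an alpha-boryl ketone.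

In the reactant, C6 is the carbonyl carbon of the ketone and O2 its carbonyl oxygen, bonded to C6 alone. The boryl group stands on C5, the carbon next to that carbonyl group. The atoms C5, C6 and O2 make a chain of three, and boron is bonded to one end of this chain in the reactant and to the other end in the product. B9-O2 forms. B9-C5 breaks. Within the chain, C5-C6 rises to a double bond and C6-O2 drops to a single bond. The carbonyl group of the reactant is thus gone from the product, and an alkene with C5 as its methylene end takes its place. In the product, C6 bears O2 and the acetal group, and O2 links C6 to B9. Boron has three neighbours on both sides, and neither structure carries a formal charge. Nothing is added or lost, so the two structures are isomers and the step is the rearrangement of a single molecule.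

The drawings fix the two ends alone. They name the four bonds at stake and leave open how far each has come at the saddle point. A path was followed from that saddle point down to both ends, and it joins these two structures. How far along that path do B9-O2 and B9-C5 stand at the saddle point?

Energies are electronic, at B3LYP-D3(BJ)/def2-SVP in the gas phase, counted from the minimum at the reactant end of the path; how far a bond has come means the share made of its change in Wiberg bond order between the path's two ends. 16.1 kcal/mol up to the saddle point, -15.1 kcal/mol from end to end of the path. At the saddle point B9-O2 measures 1.60 Å (bond order 0.67) and B9-C5 measures 1.85 Å (bond order 0.59). At the saddle point the two forming and breaking bonds have come 46% of their way on the mean; its class, 32 steps computed alike, has a median of 52%, with eight of ten from 50% to 54%: this step lies under the lower end of that span. These steps split at their median reaction energy, -14.0 kcal/mol: the more downhill half has its saddle points at a median of 51%, the other half at 52%: within a point of each other: in this class the two halves do not part; this step is of the more downhill half. Beside two other classes computed alike, from the most downhill on, each with its median reaction energy and the median of how far the bonds have come at its saddle points: 47 steps of the kind a 1,3-dipolar cycloaddition of a nitrile ylide to an alkyne: -91.4 kcal/mol, 16%; this step's own class, 32 steps: -14.0 kcal/mol, 52%; 383 steps of the kind an azide-tetrazole ring closure: +0.9 kcal/mol, 36%. In this step's class the bonds have come within 2 points of the class's median in eight of ten or more of the steps: so much to allow for on a next step of the class. At the more reliable ωB97M-V/def2-TZVP the median reaction energy for the azide-tetrazole ring closure would be about -5 kcal/mol in place of +0.9 kcal/mol, so over half of the steps counted for it are downhill, not uphill.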